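`CC(C)O/[CH:2]=[CH:5]/[O:9][CH2:7][CH:8]=[CH2:4]`

A: Begin with the ring in which the bonds change. At the saddle point the reacting atoms C2, C5, O9, C7, C8 and C4 form a ring of six, and its shape is a chair.

B: Give me the structures.

A: The reactant is `CC(C)O/[CH:2]=[CH:5]/[O:9][CH2:7][CH:8]=[CH2:4]`. O9 links the vinylic carbon C5 to the allylic methylene C7, and the isopropoxy group stands on C2. The product is `CC(C)O[C@@H:2]([CH2:4][CH:8]=[CH2:7])[CH:5]=[O:9]`.

B: So I read the changes off the drawing. C2-C4 forms. O9-C7 breaks.

A: Yes, one bond of each kind. Around them the double bonds are redrawn. C5-O9 rises to a double bond, which gives the aldehyde. C7-C8 rises to a double bond too. C2-C5 drops to a single bond, and C8-C4 drops to a single bond.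

B: C2 then carries four different groups, so a stereocentre appears. Where do the geometries come from?

A: The saddle point and the minima on both sides were optimised at B3LYP-D3(BJ)/def2-SVP in the gas phase. All other levels are single points on those structures.

B: Then a convention is needed before any energy.

A: Here it is: unless something else is named, an energy here is an electronic energy at B3LYP-D3(BJ)/def2-SVP in the gas phase, and a barrier is counted from the reactant at its lowest located minimum.

B: How far is the barrier shifted at each of the other levels? And what does the dispersion term alone do?

A: The dispersion term to begin with: at B3LYP-D3(BJ)/def2-SVP, in electronic energy, the D3(BJ) dispersion term lowers the barrier, counted from the reactant at its lowest located minimum, by 3.5 kcal/mol.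

B: Now the other levels, one after another.

A: For the Minnesota pair with the Pople basis, set against B3LYP-D3(BJ)/def2-SVP, M06-2X/6-311+G(d,p)//B3LYP-D3(BJ)/def2-SVP raises the barrier, counted from the reactant at its lowest located minimum, by 5.8 kcal/mol, both in electronic energy in the gas phase.

B: And with the triple-zeta basis of the other family?

A: There, set against B3LYP-D3(BJ)/def2-SVP, M06-2X/def2-TZVP//B3LYP-D3(BJ)/def2-SVP raises the barrier, counted from the reactant at its lowest located minimum, by 6.9 kcal/mol, both in electronic energy in the gas phase.

B: One level remains.

A: For it, set against B3LYP-D3(BJ)/def2-SVP, PBE0-D3(BJ)/def2-TZVP//B3LYP-D3(BJ)/def2-SVP raises the barrier, counted from the reactant at its lowest located minimum, by 1.3 kcal/mol, both in electronic energy in the gas phase.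

B: What of the energy of the reaction itself at the geometry's own level?

A: The calculation finds a reaction energy of -17.3 kcal/mol in electronic energy between the separate, relaxed molecules of the two sides at B3LYP-D3(BJ)/def2-SVP in the gas phase.

B: How high, then, is the barrier at each level?

A: Side by side: keeping the structures of the saddle point and of the minima on both sides as B3LYP-D3(BJ)/def2-SVP gave them, the barrier in electronic energy above the reactant at its lowest located minimum in the gas phase is 23.2 kcal/mol at B3LYP-D3(BJ)/def2-SVP, 26.7 kcal/mol at B3LYP/def2-SVP, 29.1 kcal/mol at M06-2X/6-311+G(d,p), 30.1 kcal/mol at M06-2X/def2-TZVP and 24.5 kcal/mol at PBE0-D3(BJ)/def2-TZVP.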